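`C[S:1]Cc1ccoc1.C=CC[CH2:5][Cl:2]`

I start with what hangs on the reacting atoms. S1 is a sulfide sulfur with two carbon neighbours. One is a methyl group. The other is a methylene that ties S1 to a furan ring, as in `C[S:1]Cc1ccoc1`. C5 is a methylene end carrying Cl2. Two carbons along from C5, the chain reaches its terminal double bond, as in `C=CC[CH2:5][Cl:2]`. On the right of the arrow I find `C=CC[CH2:5][S@@+:1](C)Cc1ccoc1` and `[Cl-:2]`. So S1 ends up with three carbon neighbours and a positive charge, and Cl2 stands alone as chloride. The list of changes is short. S1-C5 forms. C5-Cl2 breaks. The step drawn here, read from left to right, is a bimolecular alkylation of a sulfide by an alkyl halide to a sulfonium salt.

What would one expect from these structures alone? The forecaster reasoned that a neutral sulfide would be a weaker nucleophile than an amine. It thought that a primary carbon would offer no special help. It argued that the double bond would sit too far from C5 to assist. It guessed a barrier from these points. The forecaster pictured a single backside displacement through one transition state. It reasoned that this transition state would lie past the midpoint because it would carry substantial charge separation. It expected C5-Cl2 to change ahead of S1-C5.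

Now I fix my terms. What follows is electronic energy at B3LYP-D3(BJ)/ma-def2-SVP (with p functions on hydrogen) in a conductor-like polarizable continuum model of acetonitrile wherever nothing else is named, with each barrier counted from the complex of the two partners; the geometries were optimised in that medium too. The bond orders are of Wiberg's kind, in the IAO basis and the charges are IAO charges.

I keep my eye on S1, C5 and Cl2. 2% into the stretch of the path in which the bonds change, the electronic energy at B3LYP-D3(BJ)/ma-def2-SVP (with p functions on hydrogen) in a conductor-like polarizable continuum model of acetonitrile stands at 7.2 kcal/mol above the complex of the two partners; S1-C5 is 2.96 Å long (bond order 0.04), C5-Cl2 is 1.94 Å long (0.87).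

Where does the transition state lie? The transition state comes at 46% of the stretch of the path in which the bonds change. The blind forecast that the transition state would be late does not hold: judged by how far the bond changes have come at the transition state, 47% on average (under 40% early, over 60% late), the transition state is central; the per cent of the stretch says where it lies on the way, which is another measure. As for the form of the path, the blind forecast that the path would run in one stage holds: the path has a single stage.

How high is the climb? The transition state carries a barrier in electronic energy above the complex of the two partners at ωB97M-V/def2-TZVP//B3LYP-D3(BJ)/ma-def2-SVP (with p functions on hydrogen) in a conductor-like polarizable continuum model of acetonitrile that comes to 26.3 kcal/mol. Beside it stands a barrier in electronic energy above the complex of the two partners at B3LYP-D3(BJ)/ma-def2-SVP (with p functions on hydrogen) in a conductor-like polarizable continuum model of acetonitrile that comes to 17.6 kcal/mol. The blind forecast of 24.0 kcal/mol for the barrier in electronic energy above the complex of the two partners at B3LYP-D3(BJ)/ma-def2-SVP (with p functions on hydrogen) in a conductor-like polarizable continuum model of acetonitrile lies 6.4 kcal/mol over the calculated value.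

At which places in the stretch is each bond half changed? C5-Cl2 is half changed at 42% of the stretch of the path in which the bonds change, and S1-C5 is half changed at 55% of that stretch. The blind forecast that C5-Cl2 would change before S1-C5 along the path has the numbers leaning in its favour: they put C5-Cl2 ahead, though not by enough on every measure for a firm call.

Now I return to S1-C5 and C5-Cl2. 99% into the stretch of the path in which the bonds change, the electronic energy at B3LYP-D3(BJ)/ma-def2-SVP (with p functions on hydrogen) in a conductor-like polarizable continuum model of acetonitrile stands at 1.3 kcal/mol above the complex of the two partners; S1-C5 is 1.97 Å long (bond order 0.89), C5-Cl2 is 2.94 Å long (0.04). The point at 99% of that stretch is not the path's end: its energy stands 7.7 kcal/mol above the minimum at the product end of the path. The calculation gives a reaction energy of -6.4 kcal/mol in electronic energy between the minima at the two ends of the path at B3LYP-D3(BJ)/ma-def2-SVP (with p functions on hydrogen) in a conductor-like polarizable continuum model of acetonitrile.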